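Start with the groups as drawn in `C[C:6]1=[C:4](Br)[O:5][C:2](=[O:7])[C:9]1=[O:1]>>C[C:6]([C:4](Br)=[O:5])=[C:9]=[O:1].[C-:2]#[O+:7]`: a bromine sits on C4 and a methyl group on C6, the two carbons of the ring double bond, while C2 and C9 are neighbouring carbonyl carbons, C2 carrying O7 and C9 carrying O1.

As drawn, from left to right, this step is a loss of carbon monoxide from a furan-2,3-dione to an alpha-oxoketene.

The reactant `C[C:6]1=[C:4](Br)[O:5][C:2](=[O:7])[C:9]1=[O:1]` is a five-membered ring with one oxygen in it. O5 links C4 to C2, and C9 links C2 to C6. Two molecules stand on the product side. In `C[C:6](=[C:9]=[O:1])[C:4](=[O:5])Br` the chain is open: C9 is the ketene carbon, bonded to C6 and O1, and C4 is an acid bromide carbon with O5 as its carbonyl oxygen. The other product, `[C-:2]#[O+:7]`, is made of C2 and O7. Two bonds break: O5-C2 and C2-C9. No bond forms between atoms that were apart in the ring. O5-C4 rises to a double bond, C9-C6 rises to a double bond, C6-C4 drops to a single bond, and C2-O7 rises to a triple bond.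

Both levels are run on one set of geometries, from B3LYP-D3(BJ)/def2-SVP; by reaction energy is meant the difference between the separate, relaxed molecules of the two sides; the energies are electronic, in the gas phase.

At B3LYP-D3(BJ)/def2-SVP this step's reaction energy is 11.7 kcal/mol; at ωB97M-V/def2-TZVP it is 6.0 kcal/mol: the reaction energy shifts by -5.7 kcal/mol.

Among the 350 steps counted for this class, the same change of level shifts the reaction energy by -8.0 kcal/mol in the median, by -8.7 kcal/mol to -6.3 kcal/mol in eight of ten; this step, one of those counted, lies over that span.

On a further step of the class, the estimate of the reaction energy at ωB97M-V/def2-TZVP is the value at B3LYP-D3(BJ)/def2-SVP less 8.0 kcal/mol; 1.7 kcal/mol is the margin, as far as that span reaches from the median; the margin tells how well the one level can stand in for the other in this class, not how accurate either is.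

Worked on this step, 11.7 kcal/mol less 8.0 kcal/mol makes 3.7 kcal/mol; the calculation at ωB97M-V/def2-TZVP has 6.0 kcal/mol, 2.3 kcal/mol away, outside the margin.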